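`C[Si:6](C)(C)[CH2:1][C:7](C=O)=[O:5]`

What is the barrier of the step drawn below, and which number is meant when that barrier is quoted?

A silicon atom, Si6, bearing three methyl groups sits on the methylene carbon C1. C1 is bonded to C7, which carries the carbonyl oxygen O5 and an aldehyde group. The chain Si6, C1, C7, O5 thus has four atoms, with the silicon at one end and the oxygen at the other.

The step is `C[Si:6](C)(C)[CH2:1][C:7](C=O)=[O:5]>>C[Si:6](C)(C)[O:5][C:7](C=O)=[CH2:1]`.

As drawn, from left to right, this step is a 1,3-shift of a silyl group from carbon to oxygen.

As drawn, Si6-O5 forms and Si6-C1 breaks. C1-C7 rises to a double bond and C7-O5 drops to a single bond. The aldehyde group on C7 carries none of the drawn changes.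

How high is the saddle point between these two structures? How far does that height move with the kind of energy, and with the point from which it is counted?

For the answer, energies are given in electronic energy at ωB97M-V/def2-TZVP//B3LYP-D3(BJ)/def2-SVP in the gas phase, unless something else is named, and a barrier is counted from the reactant at its lowest located minimum. The calculation places the saddle point at a barrier in electronic energy above the reactant at its lowest located minimum at ωB97M-V/def2-TZVP//B3LYP-D3(BJ)/def2-SVP in the gas phase that comes to 34.2 kcal/mol.

The series of energies starts from this figure. Zero-point energy brings a barrier in electronic energy with zero-point energy above the reactant at its lowest located minimum at ωB97M-V/def2-TZVP//B3LYP-D3(BJ)/def2-SVP in the gas phase that comes to 33.1 kcal/mol. Enthalpy comes next, with a barrier in enthalpy above the reactant at its lowest located minimum at ωB97M-V/def2-TZVP//B3LYP-D3(BJ)/def2-SVP in the gas phase that comes to 32.8 kcal/mol. Free energy then gives a barrier in free energy (harmonic, 1 atm) above the reactant at its lowest located minimum at ωB97M-V/def2-TZVP//B3LYP-D3(BJ)/def2-SVP in the gas phase that comes to 33.7 kcal/mol.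

The treatment of low modes after Grimme gives each vibration an entropy between that of a harmonic oscillator and that of a free rotor, the closer to the rotor the softer the vibration, while zero-point energy and enthalpy stay harmonic. This treatment yields a barrier in free energy (low modes after Grimme, 1 atm) above the reactant at its lowest located minimum at ωB97M-V/def2-TZVP//B3LYP-D3(BJ)/def2-SVP in the gas phase that comes to 33.6 kcal/mol.

The standard state is the remaining term. Changing it brings a barrier in free energy (harmonic, 1 M) above the reactant at its lowest located minimum at ωB97M-V/def2-TZVP//B3LYP-D3(BJ)/def2-SVP in the gas phase that comes to 33.7 kcal/mol and, with the low modes treated after Grimme, a barrier in free energy (low modes after Grimme, 1 M) above the reactant at its lowest located minimum at ωB97M-V/def2-TZVP//B3LYP-D3(BJ)/def2-SVP in the gas phase that comes to 33.6 kcal/mol.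

From where is the barrier counted? Each figure so far starts from the reactant at its lowest located minimum. The minimum at the reactant end of the path is a starting point of its own, and from it the step has a barrier in electronic energy above the minimum at the reactant end of the path at ωB97M-V/def2-TZVP//B3LYP-D3(BJ)/def2-SVP in the gas phase that comes to 34.1 kcal/mol.

Where does the step lead? The step has a reaction energy in electronic energy between the minima at the two ends of the path at ωB97M-V/def2-TZVP//B3LYP-D3(BJ)/def2-SVP in the gas phase that comes to -12.4 kcal/mol. It also has a reaction energy in electronic energy between the minima at the two ends of the path at B3LYP-D3(BJ)/def2-SVP in the gas phase that comes to -11.3 kcal/mol.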